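The step is drawn as `C=C/[CH:7]=[N+:5](/C)[O-:9].CC(=O)[C:1](C)=[CH2:3]>>C=C[C@@H:7]1[N:5](C)[O:9][C@@:1](C)(C(C)=O)[CH2:3]1`: a vinyl group sits on C7, a methyl group and O9 sit on N5, a methyl group and an acetyl group sit on C1, and C3 is a bare methylene end. The step drawn here, read from left to right, is a 1,3-dipolar cycloaddition of a nitrone to an alkene. Two bonds form, C7-C3 and O9-C1, while C7-N5 and C3-C1 drop to single bonds. The product holds a five-membered ring, and C1 becomes a quaternary carbon bearing oxygen.

From these structures the forecaster reasoned that the acetyl group should lower the alkene orbital into which the nitrone must donate. The forecaster thought that the vinyl group would extend the conjugation of the dipole. Both partners should thus be activated compared with bare ones. A cost was expected too: the delocalised dipole would have to give up conjugation, and the new carbon-oxygen bond would pay a price at the quaternary centre. For the overall energy, the forecaster reasoned that trading two pi bonds for two sigma bonds and closing a ring should be strongly exothermic. The lost conjugation of the dipole and the quaternary carbon were expected to blunt this.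

How high is the barrier of this endo saddle point, in which the acetyl carbonyl is s-cis to the reacting C3-C1 double bond? Unless the sentence names something else, read every energy as electronic energy at ωB97M-V/def2-TZVP on geometries from B3LYP-D3(BJ)/def2-SVP in the gas phase and every barrier as measured from the separated molecules. The calculation finds a 10.4 kcal/mol barrier in electronic energy above the separated molecules at ωB97M-V/def2-TZVP//B3LYP-D3(BJ)/def2-SVP in the gas phase. The blind forecast of 14.5 kcal/mol for the barrier in electronic energy above the separated molecules at ωB97M-V/def2-TZVP//B3LYP-D3(BJ)/def2-SVP in the gas phase lies 4.1 kcal/mol over the calculated value.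

That figure is one of several for the same saddle point. Next comes an 11.6 kcal/mol barrier in electronic energy with zero-point energy above the separated molecules at ωB97M-V/def2-TZVP//B3LYP-D3(BJ)/def2-SVP in the gas phase. One step on stands an 11.1 kcal/mol barrier in enthalpy above the separated molecules at ωB97M-V/def2-TZVP//B3LYP-D3(BJ)/def2-SVP in the gas phase.

The free energy of activation is the free-energy difference between the saddle point and the separated reactants, the quantity that enters the rate of a step. For this step the computed figure is a 24.9 kcal/mol barrier in free energy (harmonic, 1 atm) above the separated molecules at ωB97M-V/def2-TZVP//B3LYP-D3(BJ)/def2-SVP in the gas phase. A separate handling of the soft vibrations yields a 25.4 kcal/mol barrier in free energy (low modes after Grimme, 1 atm) above the separated molecules at ωB97M-V/def2-TZVP//B3LYP-D3(BJ)/def2-SVP in the gas phase. A change of standard state brings a 23.0 kcal/mol barrier in free energy (harmonic, 1 M) above the separated molecules at ωB97M-V/def2-TZVP//B3LYP-D3(BJ)/def2-SVP in the gas phase and a 23.5 kcal/mol barrier in free energy (low modes after Grimme, 1 M) above the separated molecules at ωB97M-V/def2-TZVP//B3LYP-D3(BJ)/def2-SVP in the gas phase.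

The structures can also stay fixed while the method for the energy changes. One set of structures, the saddle point and the minima on both sides as optimised at B3LYP-D3(BJ)/def2-SVP, gives a barrier in electronic energy above the separated molecules in the gas phase of 5.1 kcal/mol at B3LYP-D3(BJ)/def2-SVP, 15.0 kcal/mol at B3LYP/6-31G(d), 6.4 kcal/mol at M06-2X/6-31G(d), 10.1 kcal/mol at ωB97X-D/6-311+G(d,p) and 10.4 kcal/mol at ωB97M-V/def2-TZVP.

The step leads to the product `C=C[C@H]1C[C@](C)(C(C)=O)ON1C`. The path closes with a reaction energy that comes to -20.1 kcal/mol in electronic energy between the minima at the two ends of the path at ωB97M-V/def2-TZVP//B3LYP-D3(BJ)/def2-SVP in the gas phase. The last comparison yields a reaction energy that comes to -30.9 kcal/mol in electronic energy between the separate, relaxed molecules of the two sides at ωB97M-V/def2-TZVP//B3LYP-D3(BJ)/def2-SVP in the gas phase. The blind forecast of -26.0 kcal/mol for the reaction energy in electronic energy between the separate, relaxed molecules of the two sides at ωB97M-V/def2-TZVP//B3LYP-D3(BJ)/def2-SVP in the gas phase lies 4.9 kcal/mol over the calculated value.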